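`C[SiH:3](C)[O:9]/[CH:5]=[CH:1]\[CH:6]=[N:8]\c1ccoc1`

A dimethylsilyl group sits on O9 and a five-membered furan ring on N8 in the reaction as drawn, `C[SiH:3](C)[O:9]/[CH:5]=[CH:1]\[CH:6]=[N:8]\c1ccoc1>>C[SiH:3](C)[N:8](c1ccoc1)/[CH:6]=[CH:1]\[CH:5]=[O:9]`. The step drawn here, read from left to right, is a 1,5-shift of a silyl group from oxygen to nitrogen. Si3 bears two methyl groups and one hydrogen, and its remaining bond in the reactant runs to O9. The furan ring is bound to N8 through a ring carbon one atom removed from the ring oxygen. O9 is the oxygen of a silyl enol ether, and it is bonded to C5, which carries a double bond to C1. C1 is joined by a single bond to C6, the carbon of an imine, whose double bond runs to N8. Three carbons, C5, C1 and C6, link O9 to N8, and each bears one hydrogen. In the step, N8-Si3 forms and O9-Si3 breaks. C6-C1 rises to a double bond and C5-O9 rises to a double bond, while N8-C6 drops to a single bond and C1-C5 drops to a single bond. The product `C[SiH:3](C)[N:8](/[CH:6]=[CH:1]\[CH:5]=[O:9])c1ccoc1` has Si3 on N8, which also bears the furan ring and C6, and it ends in an aldehyde, where O9 is bound to C5 alone. Gas phase, electronic energies, barriers from the reactant at its lowest located minimum; the geometries come from B3LYP-D3(BJ)/def2-SVP. The barrier of this step: 6.8 kcal/mol at B3LYP-D3(BJ)/def2-SVP; 7.8 kcal/mol at B3LYP-D3(BJ)/def2-TZVP; the move, +1.0 kcal/mol. Of its class 64 steps are computed alike: for them that move has a median of +1.1 kcal/mol, and eight of ten lie between +0.7 kcal/mol and +3.0 kcal/mol: this step lies inside that span. The class's median move, +1.1 kcal/mol, is smaller than the allowance, so it is the allowance that counts; for a next step of this class computed alike, add the class's median to its barrier at B3LYP-D3(BJ)/def2-SVP and allow 1.9 kcal/mol either way for the barrier at B3LYP-D3(BJ)/def2-TZVP: the sum lay that near in eight of ten or more of the steps counted. If nothing is added, this step's barrier at B3LYP-D3(BJ)/def2-SVP is 1.0 kcal/mol off the one at B3LYP-D3(BJ)/def2-TZVP; the sum with the median, 7.9 kcal/mol, is 0.1 kcal/mol off, within the allowance. The 64 steps counted include this step.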